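On the step `C[C:9](C)=[O+:4][O-:6].C1CC1C[OH:3]>>C[C:9](C)([O:4][OH:6])[O:3]CC1CC1`, the forecaster thought that the two methyl groups on C9 mattered most.

The step drawn here, read from left to right, is a gas-phase addition of the O-H bond of a single water or alcohol molecule across a carbonyl oxide. Partner A is `C[C:9](C)=[O+:4][O-:6]`, which bears O4, O6 and C9, and partner B is `[OH:3]CC1CC1`, which bears O3 and H3. In partner A, C9 carries the two methyl groups and is doubly bonded to O4, which is joined to the terminal O6; O4 bears a formal positive charge and O6 a formal negative one. In partner B, O3 bears H3 and a cyclopropylmethyl group. The drawing asks for three changes among the bonds named on it: C9-O3 forms, O6-H3 forms and O3-H3 breaks, while C9-O4 drops to a single bond.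

The forecaster reasoned that the methyl groups would donate electron density into C9 and lower its electrophilicity. It thought they would also hinder the approach of O3. The forecaster concluded that the barrier should stand above that of a carbonyl oxide without methyl groups. The cyclopropylmethyl group was expected to leave the nucleophilicity and acidity of partner B much as in an ordinary primary alcohol. The forecaster pictured a complex of the two partners as the start, with H3 already pointing at O6. It guessed the barrier from that complex. The forecaster reasoned that the attack of O3 on C9 would drive the transfer of H3, so that C9-O3 should be advanced but unfinished at the transition state. The transfer of H3 to O6 was expected to trail slightly, with O3-H3 stretched but still intact. The forecaster concluded that the transition state should stand central between the complex and the product.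

The discussion of the calculation opens with the height of the climb. Unless something else is named, an energy here is an electronic energy at M06-2X/def2-TZVP on geometries from B3LYP-D3(BJ)/def2-SVP in the gas phase, and a barrier is counted from the complex of the two partners. The path has a single stage. In the calculation, with the saddle point and the minima on both sides kept as optimised at B3LYP-D3(BJ)/def2-SVP, the barrier in electronic energy above the complex of the two partners in the gas phase comes to 8.6 kcal/mol at B3LYP-D3(BJ)/def2-SVP, 9.7 kcal/mol at B3LYP-D3(BJ)/def2-TZVP, 8.6 kcal/mol at PBE0-D3(BJ)/def2-TZVP, 10.9 kcal/mol at ωB97X-D/def2-TZVP and 8.6 kcal/mol at M06-2X/def2-TZVP. The blind forecast of 9.0 kcal/mol for the barrier in electronic energy above the complex of the two partners at M06-2X/def2-TZVP//B3LYP-D3(BJ)/def2-SVP in the gas phase came out 0.4 kcal/mol too high, which counts as a hit. Beyond the saddle point comes a -32.5 kcal/mol reaction energy in electronic energy between the minima at the two ends of the path at M06-2X/def2-TZVP//B3LYP-D3(BJ)/def2-SVP in the gas phase.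

The geometry of the saddle point can now be taken bond by bond, beginning with the new link between the partners. The optimised product has C9-O3 at 1.42 Å at the product end of the path, and the optimised saddle point has C9-O3 at 2.00 Å at the transition state. The forecast of 1.95 Å for C9-O3 came out 0.05 Å too short, which counts as a hit. The bond that is to break begins with O3-H3 at 0.99 Å at the reactant end of the path and stands in the saddle point with O3-H3 at 1.08 Å at the transition state. The forecast of 1.12 Å for O3-H3 came out 0.04 Å too long, which counts as a hit. On the receiving side of the hydrogen, the computed structure has O6-H3 at 1.45 Å, and the product end has O6-H3 at 0.98 Å at the product end of the path.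

The electronic side of the encounter comes next. The gap from the HOMO of partner B to the LUMO of partner A at B3LYP-D3(BJ)/def2-SVP, 5.6 eV, is smaller than the gap from the HOMO of partner A to the LUMO of partner B at B3LYP-D3(BJ)/def2-SVP, 7.5 eV. A measure of charge and bond strength is needed from here on: by bond order is meant the Wiberg bond order in the IAO basis, by charge the IAO charge, at B3LYP-D3(BJ)/def2-SVP. With that understood, partner B has given up 0.06 e of charge at the transition state, and partner A has taken up 0.06 e of charge at the transition state.

What each partner pays to reach the saddle point is a separate question. The electronic distortion energy of partner B at B3LYP-D3(BJ)/def2-SVP in the gas phase, 7.0 kcal/mol, is smaller than that of partner A, 18.8 kcal/mol. Opposite these costs stands an electronic interaction energy of -34.5 kcal/mol between the two distorted partners at the transition state at B3LYP-D3(BJ)/def2-SVP in the gas phase.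

The last question is where on the path the saddle point lies. The computed structure carries a bond order of 0.34 for C9-O3 at the transition state, a bond order of 0.29 for O6-H3 and a bond order of 0.59 for O3-H3. Beside them stands a bond order of 1.33 for C9-O4. C9-O3 has covered 35% of the way to its product bond order. O6-H3 has covered 24% of the way to its product bond order. O3-H3 has covered 23% of the way to its product bond order. On average the three forming and breaking bonds stand at 28% of their change in bond order. The blind forecast that the transition state would be central does not hold: this is an early transition state.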